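What has to be known before any energy is worth asking for? The structures come first: `F/[C:7]([CH3:1])=[CH:3]/[CH:2]=[O:4]>>F[C:7](=[CH2:1])/[CH:3]=[CH:2]\[OH:4]`. C7 carries a fluorine atom and the methyl group of C1, and it is double-bonded to C3. C3 carries one hydrogen and joins C2, the carbon of the aldehyde group, whose oxygen is O4. H1 sits on C1 in the reactant and on O4 in the product, at the other end of the chain C1, C7, C3, C2, O4. So H1-C1 breaks and H1-O4 forms. Along the chain, C1-C7 rises to a double bond and C3-C2 rises to a double bond, while C7-C3 drops to a single bond and C2-O4 drops to a single bond. The fluorine atom stays on C7.

The step drawn here, read from left to right, is a [1,5] sigmatropic shift of hydrogen from a methyl group, cis to the carbonyl group, to the oxygen of an enone or enal, giving a dienol.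

Three things stay open. How high does the saddle point lie above the reactant? What energy separates the two ends of the step? And how much of each answer belongs to the level used? The saddle point and the minima on both sides were optimised at B3LYP-D3(BJ)/def2-SVP, and each other level named here is a single point on those geometries.

The level is B3LYP-D3(BJ)/def2-SVP in the gas phase, the energies are given in electronic energy and a barrier is counted from the reactant at its lowest located minimum, unless something else is named. For the height of the saddle point, the calculation finds a barrier of 27.6 kcal/mol in electronic energy above the reactant at its lowest located minimum at B3LYP-D3(BJ)/def2-SVP in the gas phase. The two ends of the step are separated by an 8.9 kcal/mol reaction energy in electronic energy between the reactant and the product, each at its lowest located minimum at B3LYP-D3(BJ)/def2-SVP in the gas phase.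

A sceptic stops here: what becomes of these numbers under another name on the level? The geometries stay untouched, and the next level to test is PBE0-D3(BJ)/def2-SVP. The saddle point now carries a barrier of 25.9 kcal/mol in electronic energy above the reactant at its lowest located minimum at PBE0-D3(BJ)/def2-SVP//B3LYP-D3(BJ)/def2-SVP in the gas phase. The two ends, taken the same way, stand apart by an 8.7 kcal/mol reaction energy in electronic energy between the reactant and the product, each at its lowest located minimum at PBE0-D3(BJ)/def2-SVP//B3LYP-D3(BJ)/def2-SVP in the gas phase. How large is the shift in the barrier, and in which direction? Going from B3LYP-D3(BJ)/def2-SVP to PBE0-D3(BJ)/def2-SVP//B3LYP-D3(BJ)/def2-SVP, in electronic energy in the gas phase, lowers the barrier, counted from the reactant at its lowest located minimum, by 1.7 kcal/mol.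

One more level remains to be asked, on those same structures. Its single points give the saddle point a barrier of 29.3 kcal/mol in electronic energy above the reactant at its lowest located minimum at ωB97X-D/def2-SVP//B3LYP-D3(BJ)/def2-SVP in the gas phase. For the two ends, the calculation has a 10.0 kcal/mol reaction energy in electronic energy between the reactant and the product, each at its lowest located minimum at ωB97X-D/def2-SVP//B3LYP-D3(BJ)/def2-SVP in the gas phase. And what separates this barrier from the one at the geometry's own level? Going from B3LYP-D3(BJ)/def2-SVP to ωB97X-D/def2-SVP//B3LYP-D3(BJ)/def2-SVP, in electronic energy in the gas phase, raises the barrier, counted from the reactant at its lowest located minimum, by 1.7 kcal/mol.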